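Begin at the reactant end of the path, with the drawing in front of you: `FC(F)[c:1]1nc[cH:7][n:4][n:6]1.O=[N+]([O-])c1cccc([C:8]#[CH:5])c1>>O=[N+]([O-])c1cccc(-[c:8]2[cH:7]cn[c:1](C(F)F)[cH:5]2)c1.[N:4]#[N:6]`.

On the left you have two molecules. One is a six-membered ring with three nitrogens and three carbons. Read it round from C1 and you meet an unlabelled nitrogen, an unlabelled carbon, C7, N4 and N6, and then you are back at C1. C1 carries the difluoromethyl group, and C7 carries a hydrogen. The other molecule is a benzene ring with a nitro group and an alkyne. C8 is the alkyne carbon joined to that ring, and C5 is the terminal alkyne carbon with its hydrogen.

Now look at the right-hand side. You find a new six-membered ring with one nitrogen, and you find dinitrogen, made of N4 and N6. What does that take? Two bonds form, C1-C5 and C7-C8. Two bonds break, C1-N6 and N4-C7. C5 and C8 stay bonded to each other, and in the new ring they stand between C1 and C7. The difluoromethyl group stays on C1, and the ring with the nitro group stays on C8.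

The step drawn here, read from left to right, is a Diels-Alder reaction of a triazine or pyridazine with an alkyne in which dinitrogen leaves in the same kinetic step. From the saddle point the path followed at this level leads down to the aromatic ring and dinitrogen and passes the bicyclic adduct's geometry without stopping at a minimum.

You need two conventions now. Unless something else is named, an energy here is an electronic energy at B3LYP-D3(BJ)/def2-SVP in the gas phase and a barrier is counted from the complex of the two partners. Bond orders are Wiberg bond orders in the IAO basis.

Put your finger on C1 and C5, and on C7 and C8. 1% into the stretch of the path in which the bonds change, the electronic energy at B3LYP-D3(BJ)/def2-SVP in the gas phase stands at 16.0 kcal/mol above the complex of the two partners; C1-C5 is 2.41 Å long (bond order 0.10), C7-C8 is 2.62 Å long (0.07), C1-N6 is 1.34 Å long (1.38), N4-C7 is 1.34 Å long (1.44).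

How high is the barrier of this step? The calculation gives a barrier of 24.5 kcal/mol above the complex of the two partners, in electronic energy at B3LYP-D3(BJ)/def2-SVP in the gas phase. Beside it stands a barrier of 25.9 kcal/mol above the complex of the two partners, in electronic energy at ωB97M-V/def2-TZVP//B3LYP-D3(BJ)/def2-SVP in the gas phase.

Where does the transition state lie? The transition state lies at 16% of the stretch of the path in which the bonds change. The four forming and breaking bonds have made 20% of their change in bond order at the transition state, on average: by that measure (under 40% early, over 60% late) it is early; where it lies on the way, in per cent of the stretch, is another measure. The path runs in two stages through a single transition state, with no minimum between them.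

And do the four bonds change together or one after the other? Along the path C1-C5 changes before C1-N6, and along the path C7-C8 changes before N4-C7. Take the two new bonds now: C1-C5 has made half of its change by 25% of the stretch of the path in which the bonds change, and C7-C8 has made half of its change by 32% of that stretch. For the two breaking bonds, C1-N6 has made half of its change by 67% of that stretch, and N4-C7 has made half of its change by 68% of that stretch.

Return to C1 and N6, and to N4 and C7. 100% into the stretch of the path in which the bonds change, the electronic energy at B3LYP-D3(BJ)/def2-SVP in the gas phase stands at 63.2 kcal/mol below the complex of the two partners; C1-C5 is 1.41 Å long (bond order 1.32), C7-C8 is 1.41 Å long (1.33), C1-N6 is 2.29 Å long (0.08), N4-C7 is 2.36 Å long (0.08). From the point at 100% of that stretch the energy has 34.5 kcal/mol yet to fall to the minimum at the product end of the path. The step carries a -97.7 kcal/mol reaction energy between the minima at the two ends of the path, in electronic energy at B3LYP-D3(BJ)/def2-SVP in the gas phase.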